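The cyanomethyl member: `C[C:4](=[O:1])[C@@H:5](CC#N)[SiH3:3]>>C/[C:4]([O:1][SiH3:3])=[CH:5]\CC#N`. The 4-pyridyl member: `C[C:4](=[O:1])[C@@H:5](c1ccncc1)[SiH3:3]>>C/[C:4]([O:1][SiH3:3])=[CH:5]\c1ccncc1`. As drawn, from left to right, either reaction is a 1,3-shift of a silyl group from carbon to oxygen.

What stays the same in both reactions is the reacting core. Each reactant is a ketone: C4 carries a methyl group and is double-bonded to O1, and its other neighbour is C5. C5 bears one hydrogen and a silyl group, attached through Si3. In both reactions the Si3-O1 bond forms and the Si3-C5 bond breaks. The C4-O1 bond drops to a single bond, and the C5-C4 bond rises to a double bond. The one group that is changed is attached directly to C5, an atom that loses a bond. In the cyanomethyl member this group is a methylene unit ending in a cyano group. In the 4-pyridyl member it is a six-membered ring holding one nitrogen, joined to C5 through the ring carbon para to that nitrogen. Each product is a silyl enol ether: O1 links Si3 to C4, C4 keeps its methyl group, and C5 keeps its hydrogen and the changed group.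

Each structure is the one optimised in the gas phase, with the solvent model added by a single-point calculation; either member's barrier starts from the reactant at its lowest located minimum; which barrier is the lower is said only for gaps over 1.0 kcal/mol; electronic energy and the level B3LYP-D3(BJ)/def2-SVP apply to every barrier here. In the gas phase the calculation gives 29.4 kcal/mol for the cyanomethyl member and 26.4 kcal/mol for the 4-pyridyl member: the 4-pyridyl member has the lower barrier, by 3.0 kcal/mol. For the cyanomethyl member the barrier in a conductor-like polarizable continuum model of acetonitrile is 29.6 kcal/mol, for the 4-pyridyl member it is 26.1 kcal/mol; the 4-pyridyl member's is the lower by 3.5 kcal/mol. From the gas phase to the conductor-like model of acetonitrile the cyanomethyl member's barrier moves by +0.2 kcal/mol and the 4-pyridyl member's by -0.3 kcal/mol; the gap, the 4-pyridyl member's barrier less the cyanomethyl member's, goes from -3.0 kcal/mol to -3.5 kcal/mol: a move of 0.5 kcal/mol. With 196 pairs of 185 reactions of this class counted, barriers move by 0.8 kcal/mol in the median, gaps by 0.5 kcal/mol, each taken without its sign; in eight of ten pairs the gap moves by 0.9 kcal/mol at most; counted over the 127 pairs whose gap is called in the gas phase: the same order in the conductor-like model of acetonitrile in 114, the other order in none, too close to call in 13; the count takes in this pair too. If a further pair of this class is in question, the gap in the gas phase stands for the gap in the conductor-like model of acetonitrile, give or take 0.9 kcal/mol in eight cases of ten; a barrier by itself moves by 0.8 kcal/mol in the median, more than a gap (0.5 kcal/mol) but less than twice as far; none of these numbers says how accurate the continuum model is. This pair's gap moves by 0.5 kcal/mol, within the allowance of 0.9 kcal/mol; the pair's order holds: the 4-pyridyl member has the lower barrier in the gas phase and in the conductor-like model of acetonitrile.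

How often such an estimate holds was counted on some computed cases of the class; for further cases it may hold less often.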